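Notes for later. Start at the reactant end of the path, with every bond as drawn. The whole step: `COC(OC)[C:2]1=[CH:7][CH2:8]N(C)[CH2:4]1>>COC(OC)[c:2]1[cH:7][cH:8]n(C)[cH:4]1.[H][H]`.

As drawn, from left to right, this step is a loss of dihydrogen from a five-membered ring (a 1,4-elimination across the ring).

Read the left side with care. The ring has five members: C2, C7, C8, the nitrogen and C4. The nitrogen carries a methyl group. C2 carries the side chain, a carbon with one hydrogen and two methoxy groups. C2 and C7 share the one double bond of the ring. C8 and C4 are the two ring carbons bonded to the nitrogen, and each of them has two hydrogens. One of the pair on C8 is named H8, and one of the pair on C4 is named H4. C8 and C4 are bonded to the nitrogen and are separate from each other, so H8 and H4 have to meet across the ring.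

On the right side the ring has the same five atoms, and H8 and H4 have left it as one molecule of dihydrogen. Now the bookkeeping. H8-H4 forms. H8-C8 breaks, and C4-H4 breaks. That makes one new bond and two broken ones. Inside the ring, C8-C7 rises to a double bond, C2-C4 rises to a double bond, and C7-C2 drops to a single bond. The methyl group and the side chain stay as drawn.

What is open? Where along the path does the transition state lie? How high is it? And do H8-C8, C4-H4 and H8-H4 change together, or one after the other?

Two conventions for everything below. Energies are given in electronic energy at B3LYP-D3(BJ)/def2-SVP in the gas phase, unless something else is named, and a barrier is counted from the minimum at the reactant end of the path. Bond orders are Wiberg bond orders in the IAO basis.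

On the climb, the thing to look at is the space between H8 and H4 across the ring, along with the two bonds that tie them to C8 and C4. Take a point on the climb: 26% into the stretch of the path in which the bonds change, the electronic energy at B3LYP-D3(BJ)/def2-SVP in the gas phase stands at 41.8 kcal/mol above the minimum at the reactant end of the path; H8-H4 is 1.29 Å long (bond order 0.23), H8-C8 is 1.40 Å long (0.63), C4-H4 is 1.40 Å long (0.63).

Now the top of the profile, and the question of where it lies. The transition state comes at 35% of the stretch of the path in which the bonds change, and judged by how far the bond changes have come, the transition state is central. The two carbon-hydrogen bonds deserve their own look at that geometry: H8-C8 and C4-H4 are about equally far along at the transition state.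

How high is that saddle point? The step has a barrier in electronic energy above the minimum at the reactant end of the path at B3LYP-D3(BJ)/def2-SVP in the gas phase that comes to 44.7 kcal/mol. Beside it stands a barrier in electronic energy above the minimum at the reactant end of the path at ωB97M-V/def2-TZVP//B3LYP-D3(BJ)/def2-SVP in the gas phase that comes to 46.7 kcal/mol.

Next comes the other open question, the order of events among the three bonds. Along the path the bonds change in one stage. Pair by pair, along the path H8-C8 and C4-H4 change together, and along the path H8-C8 and H8-H4 change together. Along the path C4-H4 and H8-H4 change together.

Now to the other side of the top. What to read there is the H8-H4 distance and the two carbon-hydrogen distances, each with its bond order. On this side, the three bonds stand like this: 98% into the stretch of the path in which the bonds change, the electronic energy at B3LYP-D3(BJ)/def2-SVP in the gas phase stands at 13.2 kcal/mol above the minimum at the reactant end of the path; H8-H4 is 0.77 Å long (bond order 0.93), H8-C8 is 2.14 Å long (0.04), C4-H4 is 2.13 Å long (0.05). The point at 98% of that stretch is not the path's end: its energy stands 11.5 kcal/mol above the minimum at the product end of the path. The calculation gives a reaction energy in electronic energy between the minima at the two ends of the path at B3LYP-D3(BJ)/def2-SVP in the gas phase that comes to 1.7 kcal/mol.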